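Problem as set. Take the step `C[N:8]([NH2:7])[N:5](N)[CH:3]=O>>C/[N:8]=[N:5]/N.O=[CH:3][NH2:7]`. How high is the barrier above the reactant, and what are the lengths of N7-C3, N5-C3 and N8-N7 at the transition state?

The RGD1 data set reports no path followed from this saddle point at a DFT level; it assigned the saddle point to this reaction with a trained classifier. The saddle point and the energies are the set's: electronic energies at B3LYP-D3/TZVP in the gas phase, each side as the set optimised it, each molecule on its own. Ours, at B3LYP-D3(BJ)/def2-SVP on the set's geometries, are the bond orders (Wiberg, IAO basis) and the IAO charges.

Solution, from the structures. In the reactant `C[N:8]([NH2:7])[N:5](N)[CH:3]=O`, N8 carries a methyl group and the amino nitrogen N7, and its neighbour N5 carries an amino group and the formyl carbon C3. The products are `C/[N:8]=[N:5]/N` and `[NH2:7][CH:3]=O`. Reading the two sides against each other: N7-C3 forms, N5-C3 breaks, N8-N7 breaks, and N5-N8 rises to a double bond. The four atoms N7, N8, N5 and C3 make a ring of four at the saddle point.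

What would one guess from that alone? The forecaster reasoned that a four-membered ring gives poor orbital alignment at the carbonyl carbon, and that the nitrogen-nitrogen single bond should stretch before the new double bond pays anything back. It also thought that the lone pair on N7 would be a decent nucleophile, and that the neighbouring groups would feed the developing double bond. The forecaster judged the products to be the more stable side, so it expected a costly but reachable climb. On geometry, the forecaster argued that amine addition to a carbonyl should run ahead of loss of the leaving nitrogen, so the new bond was expected to be the shorter of the two carbon-nitrogen contacts.

Now the energy question. The calculation gives a barrier of 59.6 kcal/mol above the reactant. On the barrier: the blind forecast of 42.0 kcal/mol for the barrier was 17.6 kcal/mol too low. For the balance between the two sides the calculation gives a -20.1 kcal/mol reaction energy. The way back has a 79.7 kcal/mol reverse barrier above the separate products.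

Next, the ring itself. The calculated saddle point shows lengths of 1.71 Å for N7-C3 and 1.77 Å for N5-C3 and 1.81 Å for N8-N7 at the transition state. On the forming bond: the forecast of 1.75 Å for N7-C3 was 0.04 Å too long, which counts as a hit. On the breaking amide bond: the forecast of 1.85 Å for N5-C3 was 0.08 Å too long, which counts as a hit. On how far these two have come: at the transition state, N5-C3 and N7-C3 are about equally far along. For N5-N8 the calculation gives N5-N8 with a bond order of 1.27 at the transition state. Note to self on position: this is a central transition state.

In short: a barrier of 59.6 kcal/mol above the reactant at B3LYP-D3/TZVP; N7-C3 at 1.71 Å and N5-C3 at 1.77 Å and N8-N7 at 1.81 Å at the transition state.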